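Faced with `Cl/[CH:3]=[CH:8]/[CH:2]=[CH2:1].C[C:4](C)=[CH:6]C=O>>C[C:4]1(C)[C@@H:3](Cl)[CH:8]=[CH:2][CH2:1][C@@H:6]1C=O`, the forecaster reasoned that the two new bonds would be very unequal at the transition state. The step drawn here, read from left to right, is a Diels-Alder reaction. Partner A is `[CH2:1]=[CH:2]/[CH:8]=[CH:3]/Cl`, which bears C1, C2, C3 and C8, and partner B is `C[C:4](C)=[CH:6]C=O`, which bears C4 and C6. As drawn, C1 is the methylene end of partner A and C3 carries the chlorine; in partner B, C4 carries two methyl groups and C6 carries the formyl group. The product is `C[C:4]1(C)[C@@H:3](Cl)[CH:8]=[CH:2][CH2:1][C@@H:6]1C=O`. C1-C6 and C3-C4 form, and a six-membered ring closes through C1, C2, C8, C3, C4 and C6. C2-C8 rises to a double bond, while C1-C2, C8-C3 and C6-C4 each drop to a single bond.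

The forecaster reasoned that a methylene end meeting the carbon next to the carbonyl would make an open, comfortable contact, and it expected C1-C6 to be short at the transition state. The forecaster expected C3-C4 to stay long, since that bond would join a chlorine-bearing carbon to a carbon turning quaternary under two methyl groups. A poorer orbital match should keep that distance long as well. The forecaster reasoned that the two methyl groups on C4 would raise the barrier sharply. It thought the chlorine would do nothing to help, and it reasoned that pairing C3 with C4 would cost additional energy. The forecaster concluded that one bond fairly formed and the other barely begun would make a central transition state.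

Now the contact at the methylene end. The optimised structure has C1-C6 measuring 2.26 Å at the transition state. The forecast of 2.05 Å for C1-C6 turned out 0.21 Å too short. The path closes with C1-C6 measuring 1.53 Å at the product end of the path. At the chlorine-bearing end, the saddle point has C3-C4 measuring 2.24 Å at the transition state. The forecast of 2.75 Å for C3-C4 turned out 0.51 Å too long. On the product side stands C3-C4 measuring 1.55 Å at the product end of the path. Set side by side, C1-C6 at the transition state, 2.26 Å, and C3-C4, 2.24 Å, are about the same.

Bond orders take the question further. The bond orders are of Wiberg's kind, in the IAO basis and the charges are IAO charges, at B3LYP-D3(BJ)/def2-SVP. The two contacts show a bond order of 0.35 for C1-C6 at the transition state and a bond order of 0.36 for C3-C4. Within partner A the same structure has a bond order of 1.40 for C2-C8, a bond order of 1.49 for C1-C2 and a bond order of 1.44 for C8-C3. Partner B contributes a bond order of 1.37 for C6-C4. The path runs in one stage. Along the path C3-C4 and C1-C6 change together, and C3-C4 and C1-C6 are about equally far along at the transition state. In terms of progress along the path, C1-C6 has covered 35% of the way to its product bond order at the transition state, and C3-C4 has covered 37% of the way to its product bond order. The two forming bonds have made 36% of their change in bond order on average. That leaves the overall look of the structure. The blind forecast that the transition state would be central does not hold: this is an early transition state.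

The frontier orbitals of the separate partners can be paired in two ways. Of these pairings, the gap from the HOMO of partner A to the LUMO of partner B at B3LYP-D3(BJ)/def2-SVP, 4.7 eV, is smaller than the gap from the HOMO of partner B to the LUMO of partner A at B3LYP-D3(BJ)/def2-SVP, 5.5 eV.

Energies enter at this point, and unless something else is named, barriers are counted from the separated molecules and given in enthalpy, in the gas phase, at ωB97M-V/def2-TZVP//B3LYP-D3(BJ)/def2-SVP. The step as a whole carries a reaction energy that comes to -40.0 kcal/mol in enthalpy between the separate, relaxed molecules of the two sides at ωB97M-V/def2-TZVP//B3LYP-D3(BJ)/def2-SVP in the gas phase. The cost of reaching the transition state can be split into distortion and interaction. The electronic distortion energy of partner A at B3LYP-D3(BJ)/def2-SVP in the gas phase, 21.1 kcal/mol, is larger than that of partner B, 14.2 kcal/mol. Against this stands an electronic interaction energy of -20.3 kcal/mol between the two distorted partners at the transition state at B3LYP-D3(BJ)/def2-SVP in the gas phase. The 21.1 kcal/mol of electronic energy to distort partner A, the 14.2 kcal/mol of electronic energy to distort partner B and the electronic interaction energy of -20.3 kcal/mol between them add up to the barrier of 15.0 kcal/mol in electronic energy above the separated molecules at B3LYP-D3(BJ)/def2-SVP in the gas phase. The enthalpy of activation remains, and the calculation gives a barrier that comes to 22.5 kcal/mol in enthalpy above the separated molecules at ωB97M-V/def2-TZVP//B3LYP-D3(BJ)/def2-SVP in the gas phase. The blind forecast of 29.0 kcal/mol for the barrier in enthalpy above the separated molecules at ωB97M-V/def2-TZVP//B3LYP-D3(BJ)/def2-SVP in the gas phase turned out 6.5 kcal/mol too high.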